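Methyl groups and methylene ends stand on the reacting atoms of this step: `C=[C-:6][N+:4]([C:5](=C)C)=[C:2](C)C>>C=[C:6]([C:5](=C)C)[N:4]=[C:2](C)C`. The steps classed with this one are steps that start from one molecule, taken from a public data set and computed anew; they share one pattern of bonds with it: a carbon-carbon bond forms and a carbon-nitrogen bond breaks. For the class it counts which bonds change and which of them share an atom, nothing else in the molecule; no member has more than 10 non-hydrogen atoms.

The reactant holds eight carbons and one nitrogen and has no ring. N4 carries the formal plus charge and has three carbon neighbours: C6, C5 and, by a double bond, C2. C6 carries the formal minus charge and stands directly on N4, and its one other bond is a double bond to a methylene end. C5 bears a methyl group and a double bond to a second methylene end. C2 bears two methyl groups. The two formal charges thus stand on neighbouring atoms, and C5 is attached to the atom with the plus. In the step the C5-N4 bond breaks and the C6-C5 bond forms: the C5 unit, with its methyl group and its methylene end, passes from N4 to the adjacent C6. The new C6-C5 bond joins two carbons that each hold a methylene end, which makes a diene. That diene carries the methyl group on C5 and the nitrogen on C6, and N4 is now a neutral imine nitrogen.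

Geometries from B3LYP-D3(BJ)/def2-SVP; on them electronic energies in the gas phase, barriers from the minimum at the reactant end of the path. Between M06-2X/def2-TZVP and ωB97M-V/def2-TZVP this step's barrier moves by +2.9 kcal/mol: from 30.0 kcal/mol to 32.9 kcal/mol. Eight of ten of the 155 steps of its class computed alike show a move between -1.3 kcal/mol and +1.2 kcal/mol, with a median of -0.4 kcal/mol: this step lies over the upper end of that span. A small median move, -0.4 kcal/mol: the allowance is what to mind; for a next step of this class computed alike, add the class's median to its barrier at M06-2X/def2-TZVP and allow 1.6 kcal/mol either way for the barrier at ωB97M-V/def2-TZVP: it held in eight of ten or more of these steps. Left as it stands, this step's 30.0 kcal/mol at M06-2X/def2-TZVP lies 2.9 kcal/mol from its barrier at ωB97M-V/def2-TZVP; once the median is added the distance is 3.3 kcal/mol (the sum: 29.6 kcal/mol): outside the allowance; for this one step adding the median widens the miss. The 155 steps counted include this step.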